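Start with what is drawn on the board: `c1c(CN2CCC(CC2)n2nnc(Cc3ccc(cc3)[C:3]#[CH:9])c2)ccc([N+](=O)[O-])c1.c1c([N:8]=[N+:2]=[N-:5])ccc(c1)OC>>C1C(n2cc(nn2)Cc2ccc(-[c:3]3[cH:9][n:5][n:2][n:8]3-c3ccc(cc3)OC)cc2)CCN(Cc2ccc(cc2)[N+](=O)[O-])C1`. On the left you have the substrate. A nitrobenzyl group sits on the piperidine nitrogen, a triazole ring sits on that piperidine, and a methylene link joins the triazole to a benzene ring that carries the alkyne C3-C9. C9 is the terminal carbon, the one bearing hydrogen. Beside it stands the anisyl azide, where N8 is bonded to the ring, N2 is the central nitrogen and N5 is the end nitrogen. Which bonds must form? C9-N5 and C3-N8. In the product a new triazole ring stands between the anisyl group and the benzene ring. In kind, the step is a cycloaddition of an azide to a terminal alkyne that gives the 1,5-triazole.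

Now put yourself in the place of somebody with no computer at hand. The forecaster had the drawings, the bonds that change, the method and what was asked, but no number. What would set the barrier? The forecaster reasoned that the main cost would be bending the linear azide and the alkyne. The forecaster judged that neither partner was strongly activated. The methoxy group should make the azide slightly richer in electrons, and the aryl group on the alkyne should give some conjugative help at C3. The forecaster argued that two stacked aromatic partners would lose some attraction at the transition state. The two aryl groups should also get in each other's way on this path, and the forecaster expected that to add to the cost.

And the forming bonds? The forecaster reasoned that C9 could approach the exposed end nitrogen N5 closely. The forecaster expected the C3-N8 contact to be the longer one, since it would join two substituted centres and the aryl groups would have to twist aside. The forecaster thought that partial positive charge at C3 would be stabilised by the aryl ring and would favour the C9-N5 bond.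

Now to the calculation. Both geometries and energies were taken from OrbMol v2, a neural network potential. The potential approximates ωB97M-V with def2-TZVPD. Energies and geometries both include a correction from a small network trained on similar steps at the potential's target DFT level. Values are gas-phase electronic energy, counted from the complex of the two partners.

How large is the barrier? You get an activation barrier of 25.5 kcal/mol, and the blind forecast of 23.0 kcal/mol for the barrier lay 2.5 kcal/mol too low. For the step as a whole, the computation yields a reaction energy of -63.1 kcal/mol, between the two end minima. A single conformer and arrangement of the partners was followed, and a lower one is not ruled out.

What do the bonds look like at the transition state? Bond orders (Wiberg) and charges are those of GFN2-xTB. The two forming bonds show a bond order of 0.35 for C9-N5 in the transition structure and a bond order of 0.22 for C3-N8. Among the bonds of the partners you find a bond order of 2.49 for C9-C3, a bond order of 1.44 for N8-N2 and a bond order of 2.04 for N2-N5.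

Now the distances, and here the finished ring gives you a yardstick, with C9-N5 of length 1.36 Å at the path's product end and C3-N8 measuring 1.36 Å at the end of the path. Turn to the saddle point, which has C9-N5 of length 2.02 Å in the transition structure, and the guess of 2.06 Å for C9-N5 lay 0.04 Å too long. The other forming bond comes with C3-N8 of length 2.22 Å at the transition state, and the guess of 2.22 Å for C3-N8 proved right to the printed digit.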